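`CO[C:3]1=[C:8](COC(C)=O)[C@H:6]2CC[C@@H:4]1[C:9]2=[O:1]>>CO[C:3]1=[CH:4]CC[CH:6]=[C:8]1COC(C)=O.[C-:9]#[O+:1]`

`CO[C:3]1=[C:8](C=O)[C@H:6]2CC[C@@H:4]1[C:9]2=[O:1]>>CO[C:3]1=[CH:4]CC[CH:6]=[C:8]1C=O.[C-:9]#[O+:1]`

The two reactions shown share their class: either one, taken from left to right as drawn, is a cheletropic loss of carbon monoxide from a cyclic ketone to a diene.

The acetoxymethyl member and the formyl member share one ring framework and one set of bond changes. The left-hand side of each is a single bridged bicyclic ketone: a six-membered carbon ring spanned by a one-atom carbonyl bridge. The right-hand side of each holds two molecules: a six-membered carbon ring with two double bonds, and carbon monoxide. In the ketone, C9 carries O1 and is bonded to the two bridgehead atoms, C4 and C6, while C3 bears a methoxy group and is joined to C8 by a double bond. Two bonds break, C6-C9 and C4-C9, and the right-hand side has no bond between atoms that were unbonded on the left-hand side. C3-C4 rises to a double bond, C6-C8 rises to a double bond, and C8-C3 drops to a single bond. C9-O1, a double bond in the ketone, is a triple bond in carbon monoxide. The one group that is changed stands on C8: an acetoxymethyl group in the acetoxymethyl member, a formyl group in the formyl member. On the left-hand side, C8 is an end of the double bond to C3 and is bonded to C6, a bridgehead atom that loses its bond to C9. On the right-hand side, the group stands on C8 at an end of the double bond to C6.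

What is compared throughout is the electronic reaction energy in the gas phase; for both members the reaction energy is taken between the separate, relaxed molecules of the two sides, right-hand side less left-hand side; reactants and products keep the structures optimised at B3LYP-D3(BJ)/def2-SVP, at whichever level their energy is computed; lower means further towards the negative; at 1.0 kcal/mol or less apart, two reaction energies are too close to call.

The acetoxymethyl member's reaction energy at B3LYP-D3(BJ)/def2-SVP amounts to 8.4 kcal/mol, the formyl member's to 12.8 kcal/mol, so that the acetoxymethyl member lies 4.4 kcal/mol lower.

At ωB97M-V/def2-TZVP, 4.6 kcal/mol is computed as the reaction energy of the acetoxymethyl member, 7.5 kcal/mol as that of the formyl member; the difference comes to 2.9 kcal/mol, and the lower value belongs to the acetoxymethyl member.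

The difference, the formyl member's reaction energy less the acetoxymethyl member's, is what a formal exchange would cost or give: the formyl member's reaction forwards together with the acetoxymethyl member's backwards.

On going from B3LYP-D3(BJ)/def2-SVP to ωB97M-V/def2-TZVP the reaction energy of the acetoxymethyl member shifts by -3.8 kcal/mol, the one of the formyl member by -5.3 kcal/mol: the difference goes from +4.4 kcal/mol to +2.9 kcal/mol, a change of 1.5 kcal/mol.

For 320 pairs from 264 reactions of the class, a pair's difference changes by a median of 0.5 kcal/mol, against 4.5 kcal/mol for a reaction energy alone, both as sizes; in eight pairs out of ten the change is 1.1 kcal/mol or less; a lower member can be named at B3LYP-D3(BJ)/def2-SVP in 192 pairs: at ωB97M-V/def2-TZVP the same member is lower in 148, the other in none, and the call is too close in 44; this pair is part of that count.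

Looking ahead to the next pair of this class, take the difference at ωB97M-V/def2-TZVP to be its value at B3LYP-D3(BJ)/def2-SVP: within 1.1 kcal/mol of that value eight times out of ten; in 148 of the 192 ranked pairs the lower member stays the same; single reaction energies are shifted at least twice as much, 4.5 kcal/mol against 0.5 kcal/mol in the median; the accuracy of either level is not what these counts test.

Held against that rule, this pair's difference changes by 1.5 kcal/mol, outside the rule's 1.1 kcal/mol; the ranking is the same both times: the acetoxymethyl member lies lower at B3LYP-D3(BJ)/def2-SVP and at ωB97M-V/def2-TZVP.

How often such an estimate holds was counted on some computed cases of the class; for further cases it may hold less often.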